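At the reactant end of the path there are two molecules, `CC[S@@:9](=O)C1CC1` and `[O:8]=[C:6]([O:4][OH:1])C1CC1`. In the sulfur compound, S9 carries an ethyl group, a three-membered carbon ring and one oxygen. The other molecule has the same kind of ring on C6. C6 also holds O8 through a double bond and O4 through a single bond, O4 is joined to O1, and O1 carries H1. Written out with labels, the step is `CC[S@@:9](=O)C1CC1.C1CC1[C:6](=[O:8])[O:4][OH:1]>>CC[S:9](=O)(C1CC1)=[O:1].C1CC1[C:6]([OH:8])=[O:4]`. The step drawn here, read from left to right, is an oxidation of a sulfoxide to a sulfone by a peracid. The barrier is computed for the neutral sulfoxide and the neutral peracid in the gas phase, so it gives no rate, and this step alone does not show how a sulfoxide compares with its sulfide.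

Now I lay the two sides of the drawing next to each other and count, as I do with any scheme. Two bonds form: S9-O1 and H1-O8. Two bonds break: O1-O4 and O1-H1. On the carbon side, O4-C6 rises to a double bond and C6-O8 drops to a single bond. So O1 ends up on sulfur as a second oxygen, H1 ends up on O8, and the peracid becomes the plain acid with the same ring. That is what the drawing can tell me; the rest has to come from the calculation.

Two conventions come in here. Unless the sentence names something else, read every energy as electronic energy at B3LYP-D3(BJ)/def2-SVP in the gas phase and every barrier as measured from the complex of the two partners. The bond orders are of Wiberg's kind, in the IAO basis.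

The atoms I check are S9 and O1, which must join, O1 and O4, which must part, and H1, which sits on O1 and must reach O8. Once 2% of the stretch of the path in which the bonds change lies behind, the electronic energy at B3LYP-D3(BJ)/def2-SVP in the gas phase has come to 7.3 kcal/mol above the complex of the two partners; S9-O1 measures 2.46 Å (bond order 0.09), H1-O8 measures 1.77 Å (0.09), O1-H1 measures 0.99 Å (0.75), O1-O4 measures 1.49 Å (0.88).

Where does the transition state lie? 31% of the stretch of the path in which the bonds change lies before the transition state. How high is it? The calculation gives a barrier of 11.5 kcal/mol above the complex of the two partners, in electronic energy at B3LYP-D3(BJ)/def2-SVP in the gas phase. Beside it stands a barrier of 20.9 kcal/mol above the complex of the two partners, in electronic energy at ωB97M-V/def2-TZVP//B3LYP-D3(BJ)/def2-SVP in the gas phase. What do S9-O1 and O1-O4 measure at that top? Once 31% of the stretch of the path in which the bonds change lies behind, the electronic energy at B3LYP-D3(BJ)/def2-SVP in the gas phase has come to 11.5 kcal/mol above the complex of the two partners; S9-O1 measures 2.19 Å (bond order 0.30), H1-O8 measures 1.70 Å (0.12), O1-H1 measures 1.00 Å (0.73), O1-O4 measures 1.77 Å (0.55). How far have the four bonds come there? At the transition state the four forming and breaking bonds stand, on average, at 21% of their change in bond order; under 40% counts as early and over 60% as late, so it is early; the per cent of the stretch measures something else, the place on the way.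

Do the bonds change together or one after the other? Along the path O1-O4 changes before S9-O1, and along the path O1-H1 lags behind S9-O1. And the pair around H1, O1-H1 and H1-O8? Along the path H1-O8 and O1-H1 change together. Where along the way does each of O1-O4, S9-O1 and O1-H1 pass the middle of its change? O1-O4 has made half of its change by 37% of the stretch of the path in which the bonds change, S9-O1 has made half of its change by 58% of that stretch, and O1-H1 has made half of its change by 88% of that stretch. The path has a single stage.

Now the lengths again, with S9-O1 and O1-H1 in view. Once 73% of the stretch of the path in which the bonds change lies behind, the electronic energy at B3LYP-D3(BJ)/def2-SVP in the gas phase has come to 0.9 kcal/mol below the complex of the two partners; S9-O1 measures 1.81 Å (bond order 0.70), H1-O8 measures 1.57 Å (0.23), O1-H1 measures 1.08 Å (0.62), O1-O4 measures 2.16 Å (0.14). One caution: the point at 73% of that stretch is not the path's end: its energy stands 62.7 kcal/mol above the minimum at the product end of the path. The step carries a -63.6 kcal/mol reaction energy between the minima at the two ends of the path, in electronic energy at B3LYP-D3(BJ)/def2-SVP in the gas phase. The def2-SVP basis is too small for the bonds of oxidised sulfur. B3LYP-D3(BJ)/def2-SVP puts this step's reaction energy too high: on the same geometries ωB97M-V/def2-TZVP gives -77.8 kcal/mol.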